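Which bonds have to be made and broken in `C/[CH:1]=[CH:5]/[CH2:2][SiH2:9]c1ccc([N+](=O)[O-])cc1>>C[C@H:1]([CH:5]=[CH2:2])[SiH2:9]c1ccc([N+](=O)[O-])cc1`, what barrier does this step carry in two kinds of calculation, and what does that say for a next step of its kind?

As drawn, from left to right, this step is a 1,3-silyl shift of an allylsilane.

The bond to be made is Si9-C1 and the bond to be broken is Si9-C2: one bond forms and one bond breaks. The three carbons C1, C5 and C2 form the chain that links these two bonds. In the reactant, C1 and C5 share the double bond, and C5 and C2 share a single bond. C1 carries a methyl group and one hydrogen, C5 carries one hydrogen, and C2 is a methylene group joined to silicon. As drawn, the methyl group and C2 stand trans across the double bond. Si9 bears two hydrogens, C2 and a para-nitrophenyl group. That aryl group is a benzene ring of six carbons. Its nitro group stands para to the silicon substituent, with a formal positive charge on nitrogen and a formal negative charge on one of the two oxygens. The atoms of the chain and the silicon atom carry no formal charge on either side of the reaction. In the step, C2-C5 rises to a double bond and C5-C1 drops to a single bond. New in the product are the Si9-C1 bond and a terminal vinyl group made of C5 and C2. C1 now bears four different substituents, namely methyl, hydrogen, that vinyl group and silicon, and it is drawn with a defined configuration.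

Gas phase, electronic energies, barriers from the reactant at its lowest located minimum; the geometries come from B3LYP-D3(BJ)/def2-SVP.

Between B3LYP-D3(BJ)/def2-SVP and ωB97M-V/def2-TZVP this step's barrier moves by -2.8 kcal/mol: from 48.8 kcal/mol to 46.0 kcal/mol.

The class's own record, 34 steps computed alike: a median move of -1.7 kcal/mol, eight of ten from -2.7 kcal/mol to -0.1 kcal/mol: this step lies under the lower end of that span.

A next step of this class computed alike: its barrier at B3LYP-D3(BJ)/def2-SVP plus the class's median, give or take 1.6 kcal/mol, is what to expect at ωB97M-V/def2-TZVP: it held in eight of ten or more of these steps.

For this step too the sum came within the allowance: 47.1 kcal/mol, 1.1 kcal/mol from its barrier at ωB97M-V/def2-TZVP.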